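On first sight of the two structures the forecaster thought that neither molecule should be strongly polarized toward the other. Here is the step as drawn, for later reference: `COC(=O)[N-:9][N+:4](C)=[CH2:3].C/[CH:7]=[CH:6]\CC#N>>COC(=O)[N:9]1[N:4](C)[CH2:3][C@@H:6](CC#N)[C@H:7]1C`. As drawn, from left to right, this step is a 1,3-dipolar cycloaddition of an azomethine imine to an alkene. For the record, partner A is `[CH2:3]=[N+:4](C)[N-:9]C(=O)OC`, which bears C3, N4 and N9, and partner B is `C/[CH:7]=[CH:6]\CC#N`, which bears C6 and C7.

Reading the atoms off that drawing: C3 is the methylene end of partner A, double-bonded to N4. N4 carries a methyl group and the formal plus charge. N9 carries the ester group and the formal minus charge. On partner B, C7 carries a methyl group and C6 carries the cyanomethyl group, and these two substituents stand cis on the double bond. Two bonds form, C3-C6 and N9-C7. C3-N4 drops to a single bond, and C6-C7 drops to a single bond. The product is a five-membered ring with two neighbouring nitrogens, and the ester group stays on one of them.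

Next, the reasoning from these structures, kept short. The forecaster judged the alkene to be unactivated, with the cyanomethyl group only weakly withdrawing. It expected a barrier somewhat above that of a terminal or activated alkene. The forecaster reasoned that the cis double bond would be electronically unhelpful. The forecaster argued that the ester nitrogen would be a delocalized, shielded and less nucleophilic terminus. N9-C7 was therefore expected to be the longer forming bond at the saddle point. C3-C6 should be the tighter one, and both should stay well stretched relative to their final lengths. The forecaster concluded that long forming bonds and a reasonably exothermic ring closure should mean an early transition state.

Over to the calculation, which treats the endo transition state, with the methyl group on the alkene as the reference group. Start with the carbon-carbon contact. The path ends with C3-C6 measuring 1.56 Å at the product end of the path, and its saddle point has C3-C6 measuring 2.21 Å at the transition state. The forecast of 2.20 Å for C3-C6 came out 0.01 Å too short, which counts as a hit.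

The other forming bond next. The closed ring carries N9-C7 measuring 1.47 Å at the product end of the path, and the saddle point carries N9-C7 measuring 2.26 Å at the transition state. The forecast of 2.40 Å for N9-C7 came out 0.14 Å too long, which counts as a hit.

A note on terms: charges are IAO charges and bond orders are Wiberg bond orders in the IAO basis, at B3LYP-D3(BJ)/def2-SVP. How far have the bonds come at the saddle point? The bond order of C3-C6 at the transition state, 0.38, is larger than that of N9-C7, 0.30. The double bonds of the drawing show a bond order of 1.39 for C3-N4 at the transition state and a bond order of 1.50 for C6-C7. Turning those orders into progress along the path, C3-C6 has covered 39% of the way to its product bond order, and N9-C7 has covered 31% of the way to its product bond order. The path runs in one stage, with a synchronicity of 0.88 at the transition state. On average the two forming bonds stand at 35% of their change in bond order at the transition state. The blind forecast that the transition state would be early holds: the saddle point is early.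

Charges are worth keeping too, each beside its reactant value. The ester-bearing nitrogen pairs N9 with a charge of -0.40 e at the reactant end of the path with N9 with a charge of -0.32 e at the transition state. The methylene end of partner A has C3 with a charge of -0.21 e at the reactant end of the path, then C3 with a charge of -0.17 e at the transition state. One alkene carbon has C6 with a charge of -0.16 e at the reactant end of the path, then C6 with a charge of -0.19 e at the transition state. The other alkene carbon has C7 with a charge of -0.10 e at the reactant end of the path, then C7 with a charge of -0.08 e at the transition state.

On to the energies. What follows is enthalpy at ωB97M-V/def2-TZVP on geometries from B3LYP-D3(BJ)/def2-SVP in the gas phase, with each barrier counted from the complex of the two partners, wherever nothing else is named. The ring closure as a whole comes out at a reaction energy of -33.1 kcal/mol between the minima at the two ends of the path, in enthalpy at ωB97M-V/def2-TZVP//B3LYP-D3(BJ)/def2-SVP in the gas phase. Two continuum checks belong in these notes as well. The barrier, counted from the separated molecules, rises by 2.1 kcal/mol on the way from the gas phase into the SMD (solvation model based on density) continuum model of toluene, at B3LYP-D3(BJ)/def2-SVP, in electronic energy. The barrier, counted from the separated molecules, rises by 3.7 kcal/mol on the way from the gas phase into the SMD (solvation model based on density) continuum model of acetonitrile, at B3LYP-D3(BJ)/def2-SVP, in electronic energy.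

Last comes the height of the saddle point itself, across the functionals. On the geometries optimised at B3LYP-D3(BJ)/def2-SVP, the saddle point's and those of the minima on both sides, the barrier in enthalpy above the complex of the two partners in the gas phase comes to 15.6 kcal/mol at B3LYP-D3(BJ)/def2-SVP, 19.6 kcal/mol at M06-2X/def2-TZVP, 13.9 kcal/mol at PBE0-D3(BJ)/def2-SVP, 17.5 kcal/mol at ωB97X-D/def2-SVP and 19.0 kcal/mol at ωB97M-V/def2-TZVP. The blind forecast of 19.0 kcal/mol for the barrier in enthalpy above the complex of the two partners at ωB97M-V/def2-TZVP//B3LYP-D3(BJ)/def2-SVP in the gas phase came out exactly right, which counts as a hit.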